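`c1ccc([CH:4]=[N+:5]=[N-:9])cc1.FC(F)(F)[C:1]#[CH:2]>>FC(F)(F)[C:1]1=[CH:2][N:9]=[N:5][C@@H:4]1c1ccccc1`

`COC(=O)[CH:4]=[N+:5]=[N-:9].FC(F)(F)[C:1]#[CH:2]>>COC(=O)[C@@H:4]1[N:5]=[N:9][CH:2]=[C:1]1C(F)(F)F`

The pair shown is made of two reactions of a single class: from left to right as drawn, a 1,3-dipolar cycloaddition of a diazo compound to an alkyne each time.

One group is changed between the two reactions: the phenyl member carries a phenyl ring on C4, and the methoxycarbonyl member carries a methoxycarbonyl group there. On the left-hand side of each reaction stand two separate molecules. One is the diazo compound, a chain of C4, N5 and N9 with a plus charge drawn on N5 and a minus charge on N9; C4 bears one hydrogen beside the changed group. The other is the alkyne, the same in both members, with a trifluoromethyl group on C1 and a hydrogen on C2. On the right-hand side of each reaction stands one molecule, a ring of five atoms running C4, C1, C2, N9, N5 and back to C4, with no formal charges drawn. Two bonds form, C4-C1 and N9-C2, and neither exists on the left. No link between two atoms is gone. C4-N5, double on the left, drops to a single bond, and C1-C2, triple on the left, is a double bond on the right. The changed group is bonded directly to C4, an atom whose bonds change, on both sides: on the left C4 is the end carbon of the diazo chain, and on the right it is the ring carbon between C1 and N5.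

A reaction energy is, for both members, the difference between the separate, relaxed molecules of the two sides, left-hand side subtracted from right-hand side; only the medium changes; the reaction energies stay electronic and at B3LYP-D3(BJ)/def2-SVP; the structures of reactants and products were optimised once, in the gas phase, and both media use them; lower means more negative or less positive, and a lower member is named only where the two differ by more than 1.0 kcal/mol.

In the gas phase the reaction energy of the phenyl member is -54.5 kcal/mol and that of the methoxycarbonyl member -49.9 kcal/mol: the phenyl member is lower in reaction energy by 4.6 kcal/mol.

The phenyl member's reaction energy in a conductor-like polarizable continuum model of toluene amounts to -55.0 kcal/mol, the methoxycarbonyl member's to -50.2 kcal/mol: the phenyl member is lower in reaction energy by 4.8 kcal/mol.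

Run the methoxycarbonyl member's reaction forwards and the phenyl member's backwards, on paper: the energy of that exchange is the methoxycarbonyl member's reaction energy less the phenyl member's.

The phenyl member's reaction energy shifts by -0.5 kcal/mol between the gas phase and the conductor-like model of toluene; the methoxycarbonyl member's shifts by -0.3 kcal/mol: the difference goes from +4.6 kcal/mol to +4.8 kcal/mol, a change of 0.2 kcal/mol.

In this class, where 329 pairs of 315 reactions are counted, the median shift of a reaction energy is 0.5 kcal/mol in size, the median change of a difference 0.3 kcal/mol; eight in ten differences change by 0.8 kcal/mol or less; for the 261 pairs that can be ranked in the gas phase, the ranking in the conductor-like model of toluene is the same in 241, reversed in none and too close to call in 20; this pair is part of that count.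

If a further pair from the class is to be judged, the difference in the gas phase is kept as the estimate in the conductor-like model of toluene, with 0.8 kcal/mol either way covering eight cases out of ten; in 241 of the 261 ranked pairs the lower member stays the same; for a single reaction energy the median shift is 0.5 kcal/mol, above the difference's 0.3 kcal/mol yet under two times that; agreement between the two settings is counted; the accuracy of the continuum model is a separate matter.

This pair's own difference changes by 0.2 kcal/mol between the two settings, within the rule's 0.8 kcal/mol; in the gas phase as in the conductor-like model of toluene, the lower reaction energy belongs to the phenyl member.

How often such an estimate holds was counted on some computed cases of the class; for further cases it may hold less often.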